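Study note, one step to keep: `COC(OC)c1ccc[c:5]([N:6]=[N+:4]=[N-:2])[n:7]1>>COC(OC)c1ccc[c:5]2[n:6][n:4][n:2][n:7]12`.

On first sight of these structures the forecaster thought that the azide end N2 would swing toward the ring nitrogen N7. The step drawn here, read from left to right, is an azide-tetrazole ring closure.

Reading the drawing: C5 belongs to the six-membered ring and carries the chain N6, N4, N2. N7 is the ring nitrogen bonded to C5. On the other side of N7 sits the ring carbon that bears the side group with two methoxy arms on one carbon. One new bond is drawn, N7-N2, and nothing is drawn as breaking. The product holds a five-membered ring with four nitrogens, fused to the six-membered ring.

The forecaster reasoned that the main demand on the transition state would be bending the azide from roughly linear toward the angle of the new ring. It reasoned that N7 would also have to use its lone pair, and that this would partly disturb the pi system of the ring. The forecaster judged the closure geometrically well prepared because N7 and the azide were adjacent. The forecaster inferred a barrier from these costs and that preparation. For the forming bond, the forecaster expected N7 and N2 to be still well separated at the transition state, because the bend should cost energy ahead of substantial bonding. The closure was expected to be exothermic or near thermoneutral, so the transition state should sit somewhat ahead of the midpoint and count as early, with a relatively long forming bond.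

Now the calculation, starting with the overall shape. The path has a single stage.

How far apart are the two nitrogens at the top of the path? The path finishes at an N7-N2 distance of 1.35 Å at the product end of the path. For the transition state, the optimised geometry has an N7-N2 distance of 1.98 Å at the transition state. The forecast of 2.02 Å for N7-N2 proved 0.04 Å too long, which counts as a hit.

Next question: how far has each bond come at that point? Bond orders are Wiberg bond orders in the IAO basis and charges are IAO charges, at B3LYP-D3(BJ)/def2-SVP. The calculation has N7-N2 with a bond order of 0.45 at the transition state, next to C5-N6 with a bond order of 1.18 and N4-N2 with a bond order of 2.09. N7-N2 stands at 37% of its change in bond order. The blind forecast that the transition state would be early holds: the transition state is early.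

Charges on the two atoms joined by the new bond come next. The reactant shows N7 with a charge of -0.32 e at the reactant end of the path and N2 with a charge of -0.13 e. The transition state shows N7 with a charge of -0.19 e at the transition state and N2 with a charge of -0.07 e.

Energies come at the end of these notes. Unless something else is named, an energy here is an electronic energy at ωB97X-D/def2-TZVP on geometries from B3LYP-D3(BJ)/def2-SVP in the gas phase and a barrier is counted from the minimum at the reactant end of the path. Across the ring closure the calculation has a -2.5 kcal/mol reaction energy in electronic energy between the minima at the two ends of the path at ωB97X-D/def2-TZVP//B3LYP-D3(BJ)/def2-SVP in the gas phase.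

Now the continuum models, the acetonitrile pair to begin with. At B3LYP-D3(BJ)/def2-SVP, in electronic energy, a conductor-like polarizable continuum model of acetonitrile in place of the gas phase lowers the barrier, counted from the reactant at its lowest located minimum, by 1.4 kcal/mol. At B3LYP-D3(BJ)/def2-SVP, in electronic energy, the SMD (solvation model based on density) continuum model of acetonitrile in place of the gas phase lowers the barrier, counted from the reactant at its lowest located minimum, by 2.3 kcal/mol.

Then the toluene pair. At B3LYP-D3(BJ)/def2-SVP, in electronic energy, a conductor-like polarizable continuum model of toluene in place of the gas phase moves the barrier, counted from the reactant at its lowest located minimum, by 0.7 kcal/mol: the two values count as about the same. At B3LYP-D3(BJ)/def2-SVP, in electronic energy, the SMD (solvation model based on density) continuum model of toluene in place of the gas phase lowers the barrier, counted from the reactant at its lowest located minimum, by 1.5 kcal/mol.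

Finally, the height of the barrier across the functionals and basis sets. The barrier in electronic energy above the minimum at the reactant end of the path in the gas phase, always with the saddle point and the minima on both sides as optimised at B3LYP-D3(BJ)/def2-SVP, comes to 20.1 kcal/mol at B3LYP-D3(BJ)/def2-SVP, 18.3 kcal/mol at B3LYP/6-31G(d), 20.5 kcal/mol at M06-2X/6-31G(d), 20.7 kcal/mol at ωB97X-D/6-311+G(d,p) and 21.6 kcal/mol at ωB97X-D/def2-TZVP. The blind forecast of 23.0 kcal/mol for the barrier in electronic energy above the minimum at the reactant end of the path at ωB97X-D/def2-TZVP//B3LYP-D3(BJ)/def2-SVP in the gas phase proved 1.4 kcal/mol too high, which counts as a hit.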